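Let us start with the bookkeeping, and you can follow it on `C[NH:7]C[N:4]=[O:2]>>C[N:7]1C[N:4]1[OH:2]`. Two bonds have to be made and one has to be given up. N7-N4 forms. One carbon atom already links these two nitrogen atoms. A ring of three atoms closes in the product `C[N:7]1C[N:4]1[OH:2]`. O2-H7 forms and N7-H7 breaks. The hydrogen leaves the amine nitrogen of `C[NH:7]C[N:4]=[O:2]` and ends on the oxygen. What about N4-O2? It is drawn double in the reactant and drops to a single bond in the product.

Which atoms take part at the saddle point? N7, H7, O2 and N4, and there they form a ring of four atoms. All of this happens in the same step.

Now you want a height for that saddle point, and a height is always a height at some level of theory. A word on convention comes before any energy: unless something else is named, an energy here is an electronic energy at B3LYP-D3(BJ)/def2-SVP in the gas phase, and a barrier is counted from the minimum at the reactant end of the path. The saddle point and the minima on both sides were optimised at that level, and every other level you will hear is a single point on those structures.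

How high is the climb at the geometry's own level? The calculation gives a barrier of 58.8 kcal/mol in electronic energy above the minimum at the reactant end of the path at B3LYP-D3(BJ)/def2-SVP in the gas phase. And where does the step end in energy? The calculation gives a reaction energy of 21.0 kcal/mol in electronic energy between the minima at the two ends of the path at B3LYP-D3(BJ)/def2-SVP in the gas phase.

What happens to these numbers when the level changes? Take the same functional with the dispersion term switched off. The calculation then gives a barrier of 58.9 kcal/mol in electronic energy above the minimum at the reactant end of the path at B3LYP/def2-SVP//B3LYP-D3(BJ)/def2-SVP in the gas phase. For the step as a whole it gives a reaction energy of 20.9 kcal/mol in electronic energy between the minima at the two ends of the path at B3LYP/def2-SVP//B3LYP-D3(BJ)/def2-SVP in the gas phase. As for the shift, at B3LYP-D3(BJ)/def2-SVP, in electronic energy, the D3(BJ) dispersion term moves the barrier, counted from the minimum at the reactant end of the path, by 0.1 kcal/mol, which counts as about the same.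

Next, change both the functional and the basis set. Here the calculation gives a barrier of 57.9 kcal/mol in electronic energy above the minimum at the reactant end of the path at ωB97M-V/def2-TZVP//B3LYP-D3(BJ)/def2-SVP in the gas phase. For the two ends of the path it gives a reaction energy of 17.9 kcal/mol in electronic energy between the minima at the two ends of the path at ωB97M-V/def2-TZVP//B3LYP-D3(BJ)/def2-SVP in the gas phase. How far has the barrier moved against the geometry's own level? The calculation says that going from B3LYP-D3(BJ)/def2-SVP to ωB97M-V/def2-TZVP//B3LYP-D3(BJ)/def2-SVP, in electronic energy in the gas phase, moves the barrier, counted from the minimum at the reactant end of the path, by 0.9 kcal/mol, which counts as about the same.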